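Bonds to make and break, by atom label, in `COC[C:6]#[N+:2][CH-:8]/[C:7](C)=[N:9]/C>>COC[c:6]1[n:9](C)[c:7](C)[cH:8][n:2]1`. As drawn, from left to right, this step is a ring closure of a C-imidoyl nitrile ylide to an imidazole. C6-N9 is the one bond to make. Nothing breaks outright as drawn, and the other three changes are changes of bond order, in C8-C7, C6-N2 and C7-N9.

Note to self: the labels do not run in numerical sequence along the chain, so read it atom by atom, as C6, N2, C8, C7, N9. A methoxymethyl group is attached to C6, and C6 carries a triple bond to N2. N2 holds the formal positive charge and has C8 as its other neighbour. C8 holds the formal negative charge and carries one hydrogen. Its remaining neighbour is C7, which bears a methyl group and a double bond to N9. N9 carries the second methyl group. The reactant is therefore an open chain of five heavy atoms with C6 at one end and N9 at the other, so joining those two ends closes a ring.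

The new bond C6-N9 does that joining. C7-N9 drops to a single bond. C8-C7 rises to a double bond. C6-N2 drops from the triple bond of the reactant to a double bond in the Kekulé drawing of the ring. N2 and C8 stay joined by a single bond as drawn. Every substituent stays on its own atom: no hydrogen or methyl group shifts.

The product is a five-membered ring with neither formal charge left. N9 now has two ring neighbours plus its methyl group, and N2 has two ring neighbours and no substituent.

B3LYP-D3(BJ)/def2-SVP for energies, geometries and harmonic frequencies alike, an ideal gas at 298.15 K and 1 atm; in this class one molecule passes through the saddle point, and barriers count from the reactant at its lowest located minimum. The Gibbs free energy of activation is the electronic barrier plus the changes in zero-point energy and thermal enthalpy, plus the entropy term, which is minus the temperature times the change in entropy. 2.4 kcal/mol in electronic energy, 2.7 kcal/mol in free energy: a correction of +0.3 kcal/mol. The entropy term alone comes to +1.1 kcal/mol: a single molecule keeps its translation and nearly all its rotation on the way to the saddle point. In the 43 reactions counted for this class the median correction is +0.7 kcal/mol, four in five from +0.2 kcal/mol to +1.1 kcal/mol; here it lies inside that range. What to try on a further reaction of the class: add 0.7 kcal/mol, allow a margin of 0.5 kcal/mol; at least four cases in five stayed inside that. Here: 2.4 kcal/mol plus 0.7 kcal/mol makes 3.1 kcal/mol, against 2.7 kcal/mol computed: 0.4 kcal/mol apart, inside the margin.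

How often such an estimate holds was counted on some computed cases of the class; for further cases it may hold less often.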